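Before any number is trusted, what do the drawn structures say? In `O=[N+]([O-])c1ccc([C:7]#[N+:3][O-:2])cc1` the carbon C7 carries a nitrophenyl ring and is triply bonded to N3, which bears a positive formal charge and holds the negatively charged O2. In `COC(=O)[C:6]#[C:9]C(F)(F)F` the triple bond C6-C9 has a methyl ester group on C6 and a trifluoromethyl group on C9. The product `COC(=O)[c:6]1[c:7](-c2ccc([N+](=O)[O-])cc2)[n:3][o:2][c:9]1C(F)(F)F` shows where the ends meet. C7-C6 forms and O2-C9 forms, so a ring closes, and the ester carbon ends up next to the aryl-bearing carbon. At the saddle point the reacting atoms form a ring of five atoms.

What has to be known next is the height of the barrier, and a barrier is always a barrier at some level. The convention has to be fixed beforehand: what follows is electronic energy at B3LYP-D3(BJ)/def2-SVP in the gas phase wherever nothing else is named, with each barrier counted from the separated molecules. The saddle point and the minima on both sides were optimised at B3LYP-D3(BJ)/def2-SVP, and every other level is a single point on those geometries. How far does the number differ when this same saddle point is taken to each of the other levels? Which way does each change go?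

Take the change of functional alone as the opening case: in electronic energy in the gas phase, the change from B3LYP-D3(BJ)/def2-SVP to PBE0-D3(BJ)/def2-SVP//B3LYP-D3(BJ)/def2-SVP moves the barrier, counted from the separated molecules, by 0.3 kcal/mol, which counts as about the same. Then comes the other basis set under that functional: in electronic energy in the gas phase, the change from B3LYP-D3(BJ)/def2-SVP to PBE0-D3(BJ)/def2-TZVP//B3LYP-D3(BJ)/def2-SVP raises the barrier, counted from the separated molecules, by 2.8 kcal/mol. There remains the third functional, and here in electronic energy in the gas phase, the change from B3LYP-D3(BJ)/def2-SVP to ωB97M-V/def2-TZVP//B3LYP-D3(BJ)/def2-SVP raises the barrier, counted from the separated molecules, by 3.0 kcal/mol.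

Shifts need the absolute heights beside them. What stands at each level for this approach of C7 to C6 and of O2 to C9? In the same order of levels, with the saddle point and the minima on both sides kept as optimised at B3LYP-D3(BJ)/def2-SVP, the barrier in electronic energy above the separated molecules in the gas phase comes to 5.0 kcal/mol at B3LYP-D3(BJ)/def2-SVP, 5.2 kcal/mol at PBE0-D3(BJ)/def2-SVP, 7.8 kcal/mol at PBE0-D3(BJ)/def2-TZVP and 8.0 kcal/mol at ωB97M-V/def2-TZVP.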